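What does this ylide do as it comes apart, and how high is the barrier of that step?

Look first at what sits around the reacting atoms in the drawing: `C[N+:7](C)([CH2:8][CH3:1])[CH-:3][c:4]1ccc(Cl)cc1>>[CH2:1]=[CH2:8].C[N:7](C)[CH2:3][c:4]1ccc(Cl)cc1`. N7 bears the positive formal charge and four carbon groups: two methyl groups, an ethyl group held through C8, and C3. C3 bears the negative formal charge, one hydrogen and, through C4, a benzene ring with chlorine para to C4. C8 is a methylene carbon with two hydrogens. Its neighbour C1 is the methyl end of the ethyl group, with three hydrogens, and H1 is one of these.

The step drawn here, read from left to right, is an alpha',beta elimination of a free ammonium ylide over five centres, the ylide carbon taking the beta hydrogen, giving an alkene and a tertiary amine.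

The five centres are C1, C8, N7, C3 and H1, with C8 and N7 standing between the carbon that gives up H1 and the carbon that takes it. The H1-C1 bond breaks and the H1-C3 bond forms. The C8-N7 bond breaks, which takes the ethyl group off the nitrogen. C1-C8 rises to a double bond, and these two carbons leave as ethene, `C=C`. The amine `C[N:7](C)[CH2:3][c:4]1ccc(Cl)cc1` has a neutral N7 with three carbon groups and a neutral C3 with two hydrogens.

The two barriers are taken from the reactant at its lowest located minimum; one level serves throughout, B3LYP-D3(BJ)/def2-SVP, for geometries and harmonic frequencies too; free energies are for an ideal gas at 1 atm, 298.15 K; in this class one molecule passes through the saddle point. From electronic to Gibbs free energy a barrier adds three changes: zero-point energy, thermal enthalpy, and entropy times minus the temperature. On this step a correction of -3.1 kcal/mol links the electronic barrier, 8.8 kcal/mol, to the barrier in free energy, 5.7 kcal/mol. The class is counted over 35 steps: their median correction is -2.9 kcal/mol, and four in five of them fall between -4.2 kcal/mol and -1.5 kcal/mol; the step told here lies inside that range. For a further step of the class: its electronic barrier less 2.9 kcal/mol, margin 1.4 kcal/mol: enough in at least four of five counted steps. The rule's answer for this step is 5.9 kcal/mol, the calculated barrier 5.7 kcal/mol; they part by 0.2 kcal/mol: inside the margin. B3LYP-D3(BJ)/def2-SVP puts this step's electronic barrier too low: on the same geometries ωB97M-V/def2-TZVP gives 18.7 kcal/mol.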